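A: One bond has to be made and one broken in `Clc1ccc(-c2cc[c:8]([N+:3]#[C-:7])cc2)cc1>>Clc1ccc(-c2cc[c:8]([C:7]#[N:3])cc2)cc1`: C8-C7 forms and C8-N3 breaks.

B: What is the group on C8 as drawn?

A: An isocyano group. N3 is the nitrogen bonded to the ring carbon C8 and carries the formal plus charge, and C7 is the terminal carbon, with the formal minus charge.

B: So C7 has no bond to the ring in the reactant.

A: None. It is joined to N3 alone, by a triple bond.

B: And in the product?

A: C7 stands on C8 and N3 is the terminal atom, as a cyano group. The triple bond still joins the same two atoms, and both formal charges are gone.

B: What does C8 look like on each side of the arrow?

A: C8 has three neighbours on both sides: two ring carbons and one atom of the group. C7 simply takes the place of N3 on that carbon.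

B: Does anything change in the rest of the molecule?

A: Nothing as drawn. The biaryl frame stays whole: two six-membered rings joined by one single bond, with the chlorine para to that link on its ring. No hydrogen moves, and reactant and product are isomers.

B: C8 is then the carbon para to the link on the other ring. How high is the saddle point between the two isomers?

A: No structure was relaxed in a solvent: each number there rests on single points at the gas-phase geometries and is set against the gas phase; energies are electronic, at B3LYP-D3(BJ)/def2-SVP, the barrier counted from the minimum at the reactant end of the path; 0.5 kcal/mol or less counts as about the same. The calculation finds a barrier of 42.0 kcal/mol in the gas phase.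

B: That is the path from the isocyano structure to the cyano structure.

A: With the conductor-like model, acetonitrile raises the barrier by 0.2 kcal/mol; toluene raises it by 0.1 kcal/mol: both count as about the same as in the gas phase.

B: The chlorine stays on its ring at both ends of that path.

A: With SMD, acetonitrile lowers the barrier by 0.6 kcal/mol; toluene lowers it by 0.4 kcal/mol: the second counts as about the same as in the gas phase.

B: The single bond between the two rings also stands at both ends.

A: For acetonitrile SMD leaves the barrier 0.8 kcal/mol below the conductor-like model's, the larger of the two gaps between the models.

B: The nitrogen keeps its triple bond to C7 at both ends as well.

A: By charge is meant the IAO charge. As drawn, C8 is the ring carbon, N3 the nitrogen of the isocyano group and C7 its terminal carbon, and at these atoms C8-C7 forms and C8-N3 breaks.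

B: The labelled atoms bear about as much charge, whatever its sign, at the transition state as at the reactant end of the path.

A: Of every 100 steps computed alike whose labelled atoms bear about as much charge, signs aside, at the transition state, acetonitrile in the conductor-like model lowers the barrier in 51, leaves it about the same in 33 and raises it in 16: this step is one of the 33 with about the same barrier; in SMD acetonitrile lowers this step's barrier.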